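What could the forecaster see, and what was hidden? It saw the reactant `[CH2:7]=[CH:4][C@H:9]([O:8][C:1]#[N:2])c1ccoc1`, the product `[O:8]=[C:1]=[N:2][CH2:7]/[CH:4]=[CH:9]/c1ccoc1`, the list of bonds that change, the level and the medium. It saw no energy, no length and no bond order. The drawn structures say this: C9 carries a furan ring, a vinyl group made of C4 and C7, and the oxygen O8 of a cyanate group. N2-C7 forms and O8-C9 breaks. C9-C4 and O8-C1 rise to double bonds, C4-C7 drops to a single bond, and C1-N2 drops from a triple to a double bond. The reacting atoms C1, N2, C7, C4, C9 and O8 close a ring of six atoms at the transition state.

How did the reasoning run from there? The forecaster reasoned that trading the cyanate for an isocyanate should release a good deal of energy. It reasoned that allyl cyanates should rearrange readily, so that the barrier would be no great one for a pericyclic shift. The forecaster argued that the furan ring on C9 would take up positive charge as the oxygen departs, and that the new double bond would gain conjugation with the ring. Both effects were expected to bring the barrier down and to open up the geometry. The forecaster concluded that the transition state should come early, with the breaking bond moderately stretched and the forming bond still long.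

What must be known first? The geometry of the saddle point. For the breaking bond the starting value is needed, and the optimised minimum has O8-C9 measuring 1.49 Å at the reactant end of the path. At the top of the path the calculation finds O8-C9 measuring 2.01 Å at the transition state. The forecast of 2.02 Å for O8-C9 came out 0.01 Å too long, which counts as a hit. The second length to ask for is that of the new bond, and the same saddle point shows N2-C7 measuring 2.68 Å. On this distance, the forecast of 2.25 Å for N2-C7 came out 0.43 Å too short. For scale, the finished bond appears as N2-C7 measuring 1.44 Å at the product end of the path.

Lengths alone do not say how far each bond has come, and that takes a definition: by bond order is meant the Wiberg bond order in the IAO basis, by charge the IAO charge, at B3LYP-D3(BJ)/def2-SVP. In those terms, O8-C9 stands at 57% of its change in bond order at the transition state, and N2-C7 stands at 10% of its change in bond order. Averaged over the pair, the two forming and breaking bonds have made 34% of their change in bond order on average. Where on the path does the saddle point stand, then? The blind forecast that the transition state would be early holds: this is an early transition state.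

What remains is the height, and a height needs a convention: the level is ωB97M-V/def2-TZVP//B3LYP-D3(BJ)/def2-SVP in the gas phase and the energies are given in free energy (harmonic, 1 atm), unless something else is named; a barrier is counted from the minimum at the reactant end of the path. How does the other end of the path lie? The computed balance is a reaction energy of -27.9 kcal/mol in free energy (harmonic, 1 atm) between the minima at the two ends of the path at ωB97M-V/def2-TZVP//B3LYP-D3(BJ)/def2-SVP in the gas phase. How much does the answer on the barrier hang on the functional? One alternative gives a 16.0 kcal/mol barrier in free energy (harmonic, 1 atm) above the minimum at the reactant end of the path at M06-2X/def2-TZVP//B3LYP-D3(BJ)/def2-SVP in the gas phase. Another gives a 6.2 kcal/mol barrier in free energy (harmonic, 1 atm) above the minimum at the reactant end of the path at B3LYP-D3(BJ)/def2-TZVP//B3LYP-D3(BJ)/def2-SVP in the gas phase. The value to be judged is a 14.5 kcal/mol barrier in free energy (harmonic, 1 atm) above the minimum at the reactant end of the path at ωB97M-V/def2-TZVP//B3LYP-D3(BJ)/def2-SVP in the gas phase. Against that number, the blind forecast of 21.0 kcal/mol for the barrier in free energy (harmonic, 1 atm) above the minimum at the reactant end of the path at ωB97M-V/def2-TZVP//B3LYP-D3(BJ)/def2-SVP in the gas phase came out 6.5 kcal/mol too high.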